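The ring of `COC(=O)[C:5]1=[CH:4][CH:2]=[CH:7][CH2:1][S:8]1` has six atoms. A methoxycarbonyl group stands on C5, and C5 is bonded to S8. The other member, `Clc1cccc([C:5]2=[CH:4][CH:2]=[CH:7][CH2:1][S:8]2)c1`, has the same ring with a 3-chlorophenyl group on that carbon, and nothing else differs. The ring's other neighbour of S8 is the methylene carbon C1. The reaction as drawn is `COC(=O)[C:5]1=[CH:4][CH:2]=[CH:7][CH2:1][S:8]1>>COC(=O)[C:5](/[CH:4]=[CH:2]\[CH:7]=[CH2:1])=[S:8]`. S8-C1 breaks and the ring opens; S8-C5 rises to a double bond, C4-C5 drops to a single bond, C2-C4 rises to a double bond, C7-C2 drops to a single bond and C1-C7 rises to a double bond. The varied group sits next to an atom of the breaking bond, on the carbon that becomes the thiocarbonyl carbon of the product.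

From these structures the forecaster reasoned, mistakenly, that the ester group would be conjugated through the ring diene with the sulfur lone pair; in fact the ester and the sulfur both stand on C5 and are only cross-conjugated. It argued that this supposed push-pull arrangement would stabilise the cyclic form. On that view, ring opening would remove the donor end of that arrangement and leave the ester on an electron-poor thiocarbonyl carbon. The forecaster expected the ester to raise the barrier, since two acceptors would compete for the same carbon. The aryl ring should do the opposite: its conjugation with the thiocarbonyl group would already be present in the partly formed carbon-sulfur double bond of the transition state. The forecaster concluded that the 3-chlorophenyl member would have the lower barrier. It reasoned that substituent effects on such a pericyclic step would be muted, and it guessed a figure for the gap.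

The level is ωB97M-V/def2-TZVP//B3LYP-D3(BJ)/def2-SVP in the gas phase and the energies are given in electronic energy, unless something else is named; a barrier is counted from the reactant at its lowest located minimum. The blind forecast that the 3-chlorophenyl member would have the lower barrier holds: the barrier in electronic energy above the reactant at its lowest located minimum at ωB97M-V/def2-TZVP//B3LYP-D3(BJ)/def2-SVP in the gas phase for the methoxycarbonyl member, 35.8 kcal/mol, is higher than that for the 3-chlorophenyl member, 33.8 kcal/mol. On the size of the gap, the blind forecast of 2.0 kcal/mol for the gap by which the 3-chlorophenyl member would lie below the other, both barriers taken in electronic energy above the reactant at its lowest located minimum at ωB97M-V/def2-TZVP//B3LYP-D3(BJ)/def2-SVP in the gas phase, came out exactly right, which counts as a hit. Read from one member to the other, the barrier in electronic energy above the reactant at its lowest located minimum at ωB97M-V/def2-TZVP//B3LYP-D3(BJ)/def2-SVP in the gas phase of the 3-chlorophenyl member lies 2.0 kcal/mol below that of the methoxycarbonyl member. The same pair has a second set of barrier values: the barrier in electronic energy above the reactant at its lowest located minimum at B3LYP-D3(BJ)/def2-SVP in the gas phase for the methoxycarbonyl member, 28.5 kcal/mol, is higher than that for the 3-chlorophenyl member, 26.6 kcal/mol.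

Each path ends at its open-chain product, `[CH2:1]=[CH:7]/[CH:2]=[CH:4]\[C:5](=[S:8])C(=O)OC` and `[CH2:1]=[CH:7]/[CH:2]=[CH:4]\[C:5](=[S:8])c1cccc(Cl)c1`. The reaction energy in electronic energy between the reactant and the product, each at its lowest located minimum at ωB97M-V/def2-TZVP//B3LYP-D3(BJ)/def2-SVP in the gas phase for the methoxycarbonyl member, 25.3 kcal/mol, is higher than that for the 3-chlorophenyl member, 20.2 kcal/mol. Between the two ends stands the transition state of each member. The charges are IAO charges and the bond orders are of Wiberg's kind, in the IAO basis, at B3LYP-D3(BJ)/def2-SVP. On its place along the path, the transition state is late in both members. The charges at the two atoms of S8-C1 come next, beginning with the atom next to the varied group. For the sulfur atom, the charge on S8 at the transition state of the 3-chlorophenyl member, -0.07 e, is more negative than that at the transition state of the methoxycarbonyl member, -0.01 e. For the carbon atom of that bond, the charge on C1 at the transition state of the methoxycarbonyl member, -0.21 e, and that at the transition state of the 3-chlorophenyl member, -0.21 e, are about the same. Does the charge on S8 at the transition state go along with the barrier in this pair?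

In this pair the lower barrier in electronic energy above the reactant at its lowest located minimum at ωB97M-V/def2-TZVP//B3LYP-D3(BJ)/def2-SVP in the gas phase goes with the more negative charge on S8 at the transition state.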